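Start with what is drawn. The reactant `N[C:8](=[O:2])[C@H:1](O)[NH2:9]` is a primary amide whose carbonyl carbon C8 is joined to C1, a carbon that carries a hydroxyl group, a hydrogen and the amino nitrogen N9. The carbonyl oxygen is O2. The product `N[C:8]1([NH2:9])[O:2][C@@H:1]1O` is a three-membered ring of C8, O2 and C1, with two amino groups on C8 and the hydroxyl group still on C1. To get there, C8-N9 forms, C1-O2 forms and C1-N9 breaks. The carbonyl bond C8-O2 drops to a single bond. No hydrogen moves and no second molecule takes part. The reacting atoms C1, N9, C8 and O2 make up a ring of four atoms at the transition state.

What would one expect from these structures alone? The forecaster reasoned that the amide would have to give up its carbon-oxygen double bond and the conjugation with its own amino group. It thought that a free amino group should leave poorly, with only the push of a lone pair on O2 to help it. On these two counts the forecaster expected a very costly climb. The forecaster judged that the product should lie well above the reactant, so that the transition state should be late. The forecaster pictured O2 leaning onto C1 while the nitrogen let go of C1, and it thought that N9 would settle on C8 only afterwards. It therefore expected C1-N9 to change before C8-N9, and it expected a path in two stages over a single transition state.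

Now the calculation, followed from the reactant end. Two conventions come in front: unless something else is named, an energy here is an electronic energy at B3LYP-D3(BJ)/def2-SVP in the gas phase, and a barrier is counted from the minimum at the reactant end of the path, and bond orders are Wiberg bond orders in the IAO basis.

The place to look is the top of the climb, where the nitrogen sits between its old carbon and its new one, and where the question is what the oxygen is doing meanwhile. There, 47% into the stretch of the path in which the bonds change, the electronic energy at B3LYP-D3(BJ)/def2-SVP in the gas phase stands at 79.1 kcal/mol above the minimum at the reactant end of the path; C8-N9 is 1.51 Å long (bond order 0.81), C1-O2 is 2.28 Å long (0.21), C1-N9 is 2.10 Å long (0.37). On location, the transition state comes at 47% of the stretch of the path in which the bonds change. The blind forecast that the transition state would be late does not hold: judged by how far the bond changes have come, the transition state is central.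

How high is that top? The path's own answer is a 79.1 kcal/mol barrier in electronic energy above the minimum at the reactant end of the path at B3LYP-D3(BJ)/def2-SVP in the gas phase. A single-point energy on the same geometries gives a 77.8 kcal/mol barrier in electronic energy above the minimum at the reactant end of the path at ωB97M-V/def2-TZVP//B3LYP-D3(BJ)/def2-SVP in the gas phase. As to the height, the blind forecast of 64.0 kcal/mol for the barrier in electronic energy above the minimum at the reactant end of the path at B3LYP-D3(BJ)/def2-SVP in the gas phase came out 15.1 kcal/mol too low.

Do the bonds change together or one after the other? For the nitrogen's new bond and the ring closure, along the path C8-N9 changes before C1-O2. The forecaster's guess that N9 would settle on C8 only after O2 had leaned onto C1 does not hold. For the bond that breaks, along the path C1-N9 changes before C1-O2. Between the two bonds to nitrogen themselves, the blind forecast that C1-N9 would change before C8-N9 along the path has the numbers leaning against it: the bond orders at the transition state put C8-N9 ahead, though not by enough on every measure for a firm call.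

What is left to watch beyond the top is the oxygen and C1, the pair of atoms that must close the small ring. Near the product end, 99% into the stretch of the path in which the bonds change, the electronic energy at B3LYP-D3(BJ)/def2-SVP in the gas phase stands at 46.4 kcal/mol above the minimum at the reactant end of the path; C8-N9 is 1.43 Å long (bond order 1.00), C1-O2 is 1.59 Å long (0.81), C1-N9 is 2.43 Å long (0.03).

The remaining question is how the whole course is shaped: the blind forecast that the path would run in two stages does not hold: the path runs in one stage.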